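`[CH:9]#[N+:8][S-:6].CO/[CH:2]=[CH:1]/C=O>>CO[C@H:2]1[CH:9]=[N:8][S:6][C@@H:1]1C=O`

`N#CC[C:9]#[N+:8][S-:6].CO/[CH:2]=[CH:1]/C=O>>CO[C@@H:2]1[C:9](CC#N)=[N:8][S:6][C@H:1]1C=O`

As drawn, from left to right, either reaction is a 1,3-dipolar cycloaddition of a nitrile sulfide to an alkene.

Same in the hydrogen member and the cyanomethyl member: the alkene partner, with a methoxy group on C2 and a formyl group on C1. Same too: the reacting chain of the nitrile sulfide, where C9 is triple-bonded to N8, N8 carries the formal plus charge, and S6 on N8 carries the formal minus charge.

Two bonds form in both reactions: C9-C2 and S6-C1. Nothing drawn breaks outright, and the nitrogen-sulfur bond stays. C2-C1 drops to a single bond. C9-N8 drops to a double bond.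

The one group that changes sits on C9. The hydrogen member has a hydrogen there; the cyanomethyl member has a cyanomethyl group, a methylene carrying a cyano group. So the change stands directly on an atom that gains a bond. The cyano group itself stands further off and has no bond change as drawn.

Each product is a five-membered ring of C1, C2, C9, N8 and S6. The ring keeps the double bond C9-N8, with the formyl group on C1, the methoxy group on C2, and the hydrogen or the cyanomethyl group on C9.

At 1.0 kcal/mol or less a gap counts as too close to call; both kinds of energy are asked on one set of geometries, optimised at B3LYP-D3(BJ)/def2-SVP, with the harmonic frequencies from there; the level and the medium stay the same throughout: B3LYP-D3(BJ)/def2-SVP, in the gas phase; for either member a barrier is the height above the separated molecules; a free energy here means 298.15 K and an ideal gas at 1 atm for every molecule; from two separated molecules a barrier in free energy also counts the free motion that is lost when the two move as one at the saddle point, which the electronic energy leaves out.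

In electronic energy, the hydrogen member has a barrier of 6.2 kcal/mol and the cyanomethyl member one of 2.4 kcal/mol; between the two lies a gap of 3.8 kcal/mol, the cyanomethyl member being the lower.

The hydrogen member comes to a barrier of 18.4 kcal/mol in free energy, the cyanomethyl member to one of 16.2 kcal/mol: the two lie 2.2 kcal/mol apart, and the cyanomethyl member has the lower barrier.

The barriers move by +12.2 kcal/mol for the hydrogen member and by +13.8 kcal/mol for the cyanomethyl member between electronic energy and free energy: the gap (the cyanomethyl member's barrier less the hydrogen member's) goes from -3.8 kcal/mol to -2.2 kcal/mol and so moves by 1.6 kcal/mol.

Taking the counted pairs of the class together, 522 pairs of 364 reactions, a gap moves by 0.5 kcal/mol in the median where a barrier moves by 13.0 kcal/mol (sizes alone), and by 1.0 kcal/mol or less in eight pairs of ten; where the gap is called in electronic energy, in 284 pairs, the order holds in free energy in 229, turns in 1 and is too close to call in 54; this pair is among those counted.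

If a further pair of this class is in question, the estimate of the gap in free energy is the gap in electronic energy, to within 1.0 kcal/mol in eight cases of ten; a barrier by itself moves by 13.0 kcal/mol in the median, at least twice as far as a gap (0.5 kcal/mol); these numbers leave aside how near the harmonic treatment comes to the truth.

Worked on this pair: a move of 1.6 kcal/mol, beyond the 1.0 kcal/mol that eight of ten keep; the order of the two holds, with the cyanomethyl member the lower in electronic energy as in free energy.

How often such an estimate holds was counted on some computed cases of the class; for further cases it may hold less often.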